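As a synthetic chemist I start with the drawing: `COC(=O)[C:1]#[N+:7][S-:5].CO[C:9]1=[CH:3]CCC1=O>>COC(=O)[C:1]1=[N:7][S:5][C@@H:3]2CCC(=O)[C@:9]12OC`. On the left partner an ester group stands on C1, C1 is triple-bonded to N7, and N7 carries S5 at the end of the chain. On the right partner the alkene of a five-membered ring joins C9 and C3. C9 carries a methoxy group and is bonded straight to the ketone carbon, while C3 carries one hydrogen and is bonded to a ring methylene.

In the product C1-C9 and S5-C3 are the two new bonds, and C9-C3 drops to a single bond. C1-N7 is drawn there as a double bond. A new five-membered ring of C1, N7, S5, C3 and C9 now shares an edge with the old ring.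

As drawn, from left to right, this step is a 1,3-dipolar cycloaddition of a nitrile sulfide to an alkene.

The saddle point and the minima on both sides were optimised at B3LYP-D3(BJ)/def2-SVP in gas phase, and every other level here is a single point on those structures. How high is the barrier on them, and how far does the number differ from level to level?

Unless something else is named, an energy here is an electronic energy at B3LYP-D3(BJ)/def2-SVP in the gas phase, and a barrier is counted from the separated molecules. The starting number for this step is a barrier in electronic energy above the separated molecules at B3LYP-D3(BJ)/def2-SVP in the gas phase that comes to 3.6 kcal/mol. The first single point gives a barrier in electronic energy above the separated molecules at B3LYP/6-31G(d)//B3LYP-D3(BJ)/def2-SVP in the gas phase that comes to 16.8 kcal/mol. Next comes a barrier in electronic energy above the separated molecules at PBE0-D3(BJ)/def2-TZVP//B3LYP-D3(BJ)/def2-SVP in the gas phase that comes to 7.1 kcal/mol. Then there is a barrier in electronic energy above the separated molecules at ωB97X-D/6-311+G(d,p)//B3LYP-D3(BJ)/def2-SVP in the gas phase that comes to 10.7 kcal/mol. The last of the four gives a barrier in electronic energy above the separated molecules at ωB97X-D/def2-TZVP//B3LYP-D3(BJ)/def2-SVP in the gas phase that comes to 12.8 kcal/mol.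

And the reaction energy at each of these levels? The optimising level itself has a -36.4 kcal/mol reaction energy in electronic energy between the separate, relaxed molecules of the two sides at B3LYP-D3(BJ)/def2-SVP in the gas phase. The single points, in the same order, open with a -25.4 kcal/mol reaction energy in electronic energy between the separate, relaxed molecules of the two sides at B3LYP/6-31G(d)//B3LYP-D3(BJ)/def2-SVP in the gas phase. Next comes a -41.5 kcal/mol reaction energy in electronic energy between the separate, relaxed molecules of the two sides at PBE0-D3(BJ)/def2-TZVP//B3LYP-D3(BJ)/def2-SVP in the gas phase. Then there is a -41.0 kcal/mol reaction energy in electronic energy between the separate, relaxed molecules of the two sides at ωB97X-D/6-311+G(d,p)//B3LYP-D3(BJ)/def2-SVP in the gas phase. The last of the four gives a -39.2 kcal/mol reaction energy in electronic energy between the separate, relaxed molecules of the two sides at ωB97X-D/def2-TZVP//B3LYP-D3(BJ)/def2-SVP in the gas phase.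

Back to the barrier, and to the distance between each single point and the starting number, again in the same order. Set against B3LYP-D3(BJ)/def2-SVP, B3LYP/6-31G(d)//B3LYP-D3(BJ)/def2-SVP raises the barrier, counted from the separated molecules, by 13.2 kcal/mol, both in electronic energy in the gas phase. On the same saddle point, set against B3LYP-D3(BJ)/def2-SVP, PBE0-D3(BJ)/def2-TZVP//B3LYP-D3(BJ)/def2-SVP raises the barrier, counted from the separated molecules, by 3.5 kcal/mol, both in electronic energy in the gas phase. Then, on those structures, set against B3LYP-D3(BJ)/def2-SVP, ωB97X-D/6-311+G(d,p)//B3LYP-D3(BJ)/def2-SVP raises the barrier, counted from the separated molecules, by 7.1 kcal/mol, both in electronic energy in the gas phase. And for the last of the four, set against B3LYP-D3(BJ)/def2-SVP, ωB97X-D/def2-TZVP//B3LYP-D3(BJ)/def2-SVP raises the barrier, counted from the separated molecules, by 9.2 kcal/mol, both in electronic energy in the gas phase.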